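`C1CC1[N+:4](=[CH2:7])[O-:8].CO/[CH:3]=[CH:5]/C`

The ring of atoms in which the bonds change is C3, C5, C7, N4 and O8, in the reaction as drawn, `C1CC1[N+:4](=[CH2:7])[O-:8].CO/[CH:3]=[CH:5]/C>>CO[C@@H:3]1[O:8][N:4](C2CC2)[CH2:7][C@H:5]1C`. As drawn, from left to right, this step is a 1,3-dipolar cycloaddition of a nitrone to an alkene. On the left, N4 bears a formal positive charge and the cyclopropyl ring, and it is joined to the methylene carbon C7 and to O8, which bears a formal negative charge. In the other molecule, a methoxy group stands on C3 and a methyl group on C5. Two bonds form, C7-C5 and O8-C3. C7-N4 drops to a single bond, and so does C5-C3.

The saddle point of this step and the minima on both sides were optimised at B3LYP-D3(BJ)/def2-SVP. There the reacting atoms form a ring of five, and the saddle point is exo. All the other levels discussed here are single points on those same structures. This case therefore poses two open questions. How high is the barrier at the level of the geometry, and how far does the number differ at each of the other levels? What energy does each level assign to the whole step?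

The level is B3LYP-D3(BJ)/def2-SVP in the gas phase, the energies are given in electronic energy and a barrier is counted from the separated molecules, unless something else is named. For the step as drawn, the calculation finds a barrier of 8.2 kcal/mol above the separated molecules, in electronic energy at B3LYP-D3(BJ)/def2-SVP in the gas phase. Beside that barrier stands a reaction energy that comes to -35.5 kcal/mol between the separate, relaxed molecules of the two sides, in electronic energy at B3LYP-D3(BJ)/def2-SVP in the gas phase.

The first single point yields a barrier of 11.1 kcal/mol above the separated molecules, in electronic energy at M06-2X/6-31G(d)//B3LYP-D3(BJ)/def2-SVP in the gas phase. For the whole step it yields a reaction energy that comes to -45.6 kcal/mol between the separate, relaxed molecules of the two sides, in electronic energy at M06-2X/6-31G(d)//B3LYP-D3(BJ)/def2-SVP in the gas phase. Set against the geometry's own level, in electronic energy in the gas phase, the change from B3LYP-D3(BJ)/def2-SVP to M06-2X/6-31G(d)//B3LYP-D3(BJ)/def2-SVP raises the barrier, counted from the separated molecules, by 2.9 kcal/mol.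

The next single point yields a barrier of 15.9 kcal/mol above the separated molecules, in electronic energy at M06-2X/def2-TZVP//B3LYP-D3(BJ)/def2-SVP in the gas phase. The whole step there stands at a reaction energy that comes to -37.9 kcal/mol between the separate, relaxed molecules of the two sides, in electronic energy at M06-2X/def2-TZVP//B3LYP-D3(BJ)/def2-SVP in the gas phase. Against the same reference, in electronic energy in the gas phase, the change from B3LYP-D3(BJ)/def2-SVP to M06-2X/def2-TZVP//B3LYP-D3(BJ)/def2-SVP raises the barrier, counted from the separated molecules, by 7.7 kcal/mol.

A further single point is computed to give a barrier of 14.5 kcal/mol above the separated molecules, in electronic energy at ωB97M-V/def2-TZVP//B3LYP-D3(BJ)/def2-SVP in the gas phase. Its value for the whole step is a reaction energy that comes to -40.4 kcal/mol between the separate, relaxed molecules of the two sides, in electronic energy at ωB97M-V/def2-TZVP//B3LYP-D3(BJ)/def2-SVP in the gas phase. Here, in electronic energy in the gas phase, the change from B3LYP-D3(BJ)/def2-SVP to ωB97M-V/def2-TZVP//B3LYP-D3(BJ)/def2-SVP raises the barrier, counted from the separated molecules, by 6.3 kcal/mol.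

The remaining single point gives a barrier of 15.8 kcal/mol above the separated molecules, in electronic energy at ωB97X-D/def2-TZVP//B3LYP-D3(BJ)/def2-SVP in the gas phase. The step as a whole then shows a reaction energy that comes to -36.7 kcal/mol between the separate, relaxed molecules of the two sides, in electronic energy at ωB97X-D/def2-TZVP//B3LYP-D3(BJ)/def2-SVP in the gas phase. For this last single point, in electronic energy in the gas phase, the change from B3LYP-D3(BJ)/def2-SVP to ωB97X-D/def2-TZVP//B3LYP-D3(BJ)/def2-SVP raises the barrier, counted from the separated molecules, by 7.6 kcal/mol. Endo and exo go by the alkene's methyl group here, and not by its ether group.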